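`FC(F)[CH2:7][OH:9].C/[N:6]=[CH:1]/CC1CCC1`

How high is the barrier of the step below, and how does that number change with the kind of energy and the level of theory?

In the alcohol, C7 carries the oxygen O9, which bears H9, along with H7, a second hydrogen and a difluoromethyl group. In the imine, C1 carries a hydrogen and a cyclobutylmethyl group, and N6 carries a methyl group. The step as drawn is `FC(F)[CH2:7][OH:9].C/[N:6]=[CH:1]/CC1CCC1>>FC(F)[CH:7]=[O:9].C[NH:6][CH2:1]CC1CCC1`.

As drawn, from left to right, this step is an uncatalysed transfer of two hydrogens from an alcohol to an imine.

H7 moves from C7 to C1, and H9 moves from O9 to N6. H7-C7 and O9-H9 break, while H7-C1 and H9-N6 form. C7-O9 rises to a double bond and C1-N6 drops to a single bond.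

The forecaster expected both hydrogens to move at once, and it reasoned that charge separation at the saddle point should add to the cost. The forecaster thought that no catalyst would ease the step. It reasoned that the two fluorines should make C7 a poor hydride donor, and it judged C1 an unexceptional electrophile. The forecaster expected these points to raise the barrier. For the overall energy, it reasoned that reducing the carbon-nitrogen double bond should release energy, while oxidising the alcohol should cost a similar amount. It expected the two fluorines to destabilise the aldehyde, and it concluded that the balance would tip uphill.

For the numbers that come now, unless something else is named, an energy here is an electronic energy at ωB97M-V/def2-TZVP on geometries from B3LYP-D3(BJ)/def2-SVP in the gas phase and a barrier is counted from the separated molecules. The calculation gives a barrier of 27.4 kcal/mol in electronic energy above the separated molecules at ωB97M-V/def2-TZVP//B3LYP-D3(BJ)/def2-SVP in the gas phase. The blind forecast of 40.0 kcal/mol for the barrier in electronic energy above the separated molecules at ωB97M-V/def2-TZVP//B3LYP-D3(BJ)/def2-SVP in the gas phase proved 12.6 kcal/mol too high.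

The next term on the way is the zero-point energy, and the same saddle point then has a barrier of 26.2 kcal/mol in electronic energy with zero-point energy above the separated molecules at ωB97M-V/def2-TZVP//B3LYP-D3(BJ)/def2-SVP in the gas phase. The enthalpy of activation is the difference in enthalpy between the saddle point and the separated molecules, which adds thermal motion and a pressure-volume term to the zero-point-corrected electronic energy. Its value here is a barrier of 25.7 kcal/mol in enthalpy above the separated molecules at ωB97M-V/def2-TZVP//B3LYP-D3(BJ)/def2-SVP in the gas phase. Free energy comes next, with a barrier of 38.9 kcal/mol in free energy (harmonic, 1 atm) above the separated molecules at ωB97M-V/def2-TZVP//B3LYP-D3(BJ)/def2-SVP in the gas phase. The treatment of the low modes brings a barrier of 39.8 kcal/mol in free energy (low modes after Grimme, 1 atm) above the separated molecules at ωB97M-V/def2-TZVP//B3LYP-D3(BJ)/def2-SVP in the gas phase. A change of standard state turns these two into a barrier of 37.0 kcal/mol in free energy (harmonic, 1 M) above the separated molecules at ωB97M-V/def2-TZVP//B3LYP-D3(BJ)/def2-SVP in the gas phase and a barrier of 37.9 kcal/mol in free energy (low modes after Grimme, 1 M) above the separated molecules at ωB97M-V/def2-TZVP//B3LYP-D3(BJ)/def2-SVP in the gas phase.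

Now the geometries stay and the level changes. One set of structures, the saddle point and the minima on both sides as optimised at B3LYP-D3(BJ)/def2-SVP, gives a barrier in electronic energy above the separated molecules in the gas phase of 15.9 kcal/mol at B3LYP-D3(BJ)/def2-SVP, 17.7 kcal/mol at B3LYP-D3(BJ)/6-31G(d), 28.2 kcal/mol at M06-2X/def2-TZVP, 20.7 kcal/mol at PBE0-D3(BJ)/def2-TZVP and 27.4 kcal/mol at ωB97M-V/def2-TZVP. Against the level of the geometries, the shifts run as follows. For the smaller basis, from B3LYP-D3(BJ)/def2-SVP to B3LYP-D3(BJ)/6-31G(d)//B3LYP-D3(BJ)/def2-SVP the barrier, counted from the separated molecules, rises by 1.8 kcal/mol; both barriers are in electronic energy in the gas phase. For the next functional, from B3LYP-D3(BJ)/def2-SVP to PBE0-D3(BJ)/def2-TZVP//B3LYP-D3(BJ)/def2-SVP the barrier, counted from the separated molecules, rises by 4.8 kcal/mol; both barriers are in electronic energy in the gas phase. For the last one, from B3LYP-D3(BJ)/def2-SVP to M06-2X/def2-TZVP//B3LYP-D3(BJ)/def2-SVP the barrier, counted from the separated molecules, rises by 12.3 kcal/mol; both barriers are in electronic energy in the gas phase.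

There remains the place where the step leads. The geometry's own level has a reaction energy of 13.9 kcal/mol in electronic energy between the minima at the two ends of the path at B3LYP-D3(BJ)/def2-SVP in the gas phase. The calculation finds a reaction energy of 13.9 kcal/mol in electronic energy between the minima at the two ends of the path at ωB97M-V/def2-TZVP//B3LYP-D3(BJ)/def2-SVP in the gas phase. The two sides, once apart, show a reaction energy of 4.6 kcal/mol in electronic energy between the separate, relaxed molecules of the two sides at ωB97M-V/def2-TZVP//B3LYP-D3(BJ)/def2-SVP in the gas phase. The blind forecast of 5.0 kcal/mol for the reaction energy in electronic energy between the separate, relaxed molecules of the two sides at ωB97M-V/def2-TZVP//B3LYP-D3(BJ)/def2-SVP in the gas phase proved 0.4 kcal/mol too high, which counts as a hit.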